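`CC(=O)C[S:4]C.Fc1ccc([CH2:2][Br:8])cc1`

The sulfur S4 of `CSCC(C)=O` bears a methyl group and a methylene that leads on to a ketone carbonyl. The carbon C2 of `Fc1ccc([CH2:2][Br:8])cc1` is a methylene that holds the bromine Br8 and a benzene ring, and that ring carries fluorine para to C2. The reaction as drawn is `CC(=O)C[S:4]C.Fc1ccc([CH2:2][Br:8])cc1>>CC(=O)C[S@+:4](C)[CH2:2]c1ccc(F)cc1.[Br-:8]`.

As drawn, from left to right, this step is a bimolecular alkylation of a sulfide by an alkyl halide to a sulfonium salt.

The bond S4-C2 forms and the bond C2-Br8 breaks. Both reactants are neutral, and the products as drawn are a cation with its charge on S4 and a bromide anion.

One would expect C2 to be a good electrophile for attack by S4. The forecaster reasoned that the ring should stabilise a developing positive charge at the transition state. It reasoned that the unbranched carbon should offer easy access to the sulfur. The para fluorine should change little. The forecaster argued that the ketone should draw electron density from S4 and that this should raise the barrier. The forecaster judged that the weaker nucleophile and the benzylic activation should roughly balance. For the reaction energy, the forecaster reasoned that the polar medium should stabilise the ions strongly and that the new carbon-sulfur bond should be reasonably strong. It concluded that the ions should lie below the neutral reactants, and that the driving force should stay limited because such salts should be only moderately stable.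

For the energies of this step, the level is ωB97M-V/def2-TZVP//B3LYP-D3(BJ)/ma-def2-SVP (with p functions on hydrogen) in a conductor-like polarizable continuum model of acetonitrile and the energies are given in electronic energy, unless something else is named; a barrier is counted from the separated molecules; the geometries were optimised in that medium too. The saddle point carries a barrier in electronic energy above the separated molecules at ωB97M-V/def2-TZVP//B3LYP-D3(BJ)/ma-def2-SVP (with p functions on hydrogen) in a conductor-like polarizable continuum model of acetonitrile that comes to 14.1 kcal/mol. The blind forecast of 19.0 kcal/mol for the barrier in electronic energy above the separated molecules at ωB97M-V/def2-TZVP//B3LYP-D3(BJ)/ma-def2-SVP (with p functions on hydrogen) in a conductor-like polarizable continuum model of acetonitrile came out 4.9 kcal/mol too high.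

The next kind of energy brings a barrier in electronic energy with zero-point energy above the separated molecules at ωB97M-V/def2-TZVP//B3LYP-D3(BJ)/ma-def2-SVP (with p functions on hydrogen) in a conductor-like polarizable continuum model of acetonitrile that comes to 14.3 kcal/mol. The thermal correction then gives a barrier in enthalpy above the separated molecules at ωB97M-V/def2-TZVP//B3LYP-D3(BJ)/ma-def2-SVP (with p functions on hydrogen) in a conductor-like polarizable continuum model of acetonitrile that comes to 14.7 kcal/mol.

The free energy of activation is the difference in Gibbs free energy between the saddle point and the separated reactants in a chosen standard state.

The first such figure is a barrier in free energy (harmonic, 1 atm) above the separated molecules at ωB97M-V/def2-TZVP//B3LYP-D3(BJ)/ma-def2-SVP (with p functions on hydrogen) in a conductor-like polarizable continuum model of acetonitrile that comes to 25.5 kcal/mol. Going from electronic energy to free energy (harmonic, 1 atm) at B3LYP-D3(BJ)/ma-def2-SVP (with p functions on hydrogen) in a conductor-like polarizable continuum model of acetonitrile raises the barrier, counted from the separated molecules, by 11.4 kcal/mol. A separate treatment of the low modes brings a barrier in free energy (low modes after Grimme, 1 atm) above the separated molecules at ωB97M-V/def2-TZVP//B3LYP-D3(BJ)/ma-def2-SVP (with p functions on hydrogen) in a conductor-like polarizable continuum model of acetonitrile that comes to 27.3 kcal/mol. A change of standard state leaves a barrier in free energy (harmonic, 1 M) above the separated molecules at ωB97M-V/def2-TZVP//B3LYP-D3(BJ)/ma-def2-SVP (with p functions on hydrogen) in a conductor-like polarizable continuum model of acetonitrile that comes to 23.6 kcal/mol. Going from electronic energy to free energy (harmonic, 1 M) at B3LYP-D3(BJ)/ma-def2-SVP (with p functions on hydrogen) in a conductor-like polarizable continuum model of acetonitrile raises the barrier, counted from the separated molecules, by 9.5 kcal/mol. The remaining combination yields a barrier in free energy (low modes after Grimme, 1 M) above the separated molecules at ωB97M-V/def2-TZVP//B3LYP-D3(BJ)/ma-def2-SVP (with p functions on hydrogen) in a conductor-like polarizable continuum model of acetonitrile that comes to 25.4 kcal/mol.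

The step ends on a -4.3 kcal/mol reaction energy in electronic energy between the minima at the two ends of the path at ωB97M-V/def2-TZVP//B3LYP-D3(BJ)/ma-def2-SVP (with p functions on hydrogen) in a conductor-like polarizable continuum model of acetonitrile. The path also shows a -4.4 kcal/mol reaction energy in electronic energy between the minima at the two ends of the path at B3LYP-D3(BJ)/ma-def2-SVP (with p functions on hydrogen) in a conductor-like polarizable continuum model of acetonitrile. The two sides stand at a -3.9 kcal/mol reaction energy in electronic energy between the separate, relaxed molecules of the two sides at ωB97M-V/def2-TZVP//B3LYP-D3(BJ)/ma-def2-SVP (with p functions on hydrogen) in a conductor-like polarizable continuum model of acetonitrile. As to where the step leads, the blind forecast of -4.0 kcal/mol for the reaction energy in electronic energy between the separate, relaxed molecules of the two sides at ωB97M-V/def2-TZVP//B3LYP-D3(BJ)/ma-def2-SVP (with p functions on hydrogen) in a conductor-like polarizable continuum model of acetonitrile came out 0.1 kcal/mol too low, which counts as a hit.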